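How high is the barrier of this step, and how much of that number depends on the level of theory?

Let us begin with the ring of atoms in which the bonds change, and for that we need the step as drawn: `CC/[CH:7]=[N+:5](/C)[O-:8].CC(=O)O[CH:2]=[CH2:4]>>CC[C@H:7]1[N:5](C)[O:8][CH2:4][C@@H:2]1OC(C)=O`. The step drawn here, read from left to right, is a 1,3-dipolar cycloaddition of a nitrone to an alkene. Read the left side atom by atom. C7 carries the ethyl group and a double bond to N5. N5 bears a methyl group and a positive charge, and O8 is bonded to N5 and holds a negative charge. In the second molecule, C2 carries the acetoxy group and a double bond to C4, the methylene end. Now look at the right side. C7-C2 is a new bond, and O8-C4 is a new bond. C7-N5 drops to a single bond, and C2-C4 drops to a single bond. At the saddle point the reacting atoms form a ring of five atoms: C7, N5, O8, C4 and C2. This transition state is endo.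

That saddle point and the minima on both sides were optimised at B3LYP-D3(BJ)/def2-SVP in gas phase. The other two levels are single points on those geometries. Two things are open. How high is the barrier at each level? And what happens to that number when we leave the geometry's own level?

One convention comes first: what follows is electronic energy at B3LYP-D3(BJ)/def2-SVP in the gas phase, with each barrier counted from the separated molecules, wherever nothing else is named. Take the shifts now, one level at a time. In the calculation, set against B3LYP-D3(BJ)/def2-SVP, B3LYP-D3(BJ)/6-31G(d)//B3LYP-D3(BJ)/def2-SVP moves the barrier, counted from the separated molecules, by 0.5 kcal/mol: the two values count as about the same; both barriers are in electronic energy in the gas phase. The remaining level is the next question. Here the calculation finds that set against B3LYP-D3(BJ)/def2-SVP, ωB97X-D/6-311+G(d,p)//B3LYP-D3(BJ)/def2-SVP raises the barrier, counted from the separated molecules, by 5.3 kcal/mol; both barriers are in electronic energy in the gas phase.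

With the shifts in hand, we come to the barriers themselves, in the same order of levels. As computed, the barrier in electronic energy above the separated molecules in the gas phase, always with the saddle point and the minima on both sides as optimised at B3LYP-D3(BJ)/def2-SVP, comes to 8.7 kcal/mol at B3LYP-D3(BJ)/def2-SVP, 8.2 kcal/mol at B3LYP-D3(BJ)/6-31G(d) and 14.0 kcal/mol at ωB97X-D/6-311+G(d,p).

The last question concerns the two ends of the path, the separate molecules on the left and the product on the right. How far apart do they lie at each level? We keep the same order. The calculation arrives at a reaction energy of -29.1 kcal/mol at B3LYP-D3(BJ)/def2-SVP in the gas phase, in electronic energy, between the separate, relaxed molecules of the two sides. Beside it stands a reaction energy of -31.2 kcal/mol at B3LYP-D3(BJ)/6-31G(d)//B3LYP-D3(BJ)/def2-SVP in the gas phase, in electronic energy, between the separate, relaxed molecules of the two sides. The third value is a reaction energy of -31.0 kcal/mol at ωB97X-D/6-311+G(d,p)//B3LYP-D3(BJ)/def2-SVP in the gas phase, in electronic energy, between the separate, relaxed molecules of the two sides.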